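In `[H]/[N:2]=[CH:5]/[C:3](C)=[C:6]=C.[H]/N=[CH:7]\N>>[H]/N=[C:7](\N)[C:6](=C)/[C:3](C)=[CH:5]\[NH2:2]` the bonds to make are C7-C6 and N2-H7, and the bond to break is C7-H7. A carbon-carbon bond forms, a hydrogen-nitrogen bond forms, a carbon-hydrogen bond breaks, a carbon-carbon single bond becomes a double bond, a carbon-carbon double bond becomes a single bond and a carbon-nitrogen double bond becomes a single bond: this pattern the step shares with the other members of its class, steps that start from two molecules, all from a public data set, all recomputed at one level. The sorting looks at the changing bonds and at which of them share an atom, at nothing beyond in the molecules; the members hold up to 9 non-hydrogen atoms. One partner is an allene with an imine on it. Its chain starts at N2, which bears one hydrogen and is double-bonded to C5. C5 bears one hydrogen and is joined to C3, which bears a methyl group. C3 is double-bonded to C6, the central allene carbon, whose other double bond goes to a methylene end. The other partner is formamidine: C7 bears H7, an amino group and an imine nitrogen with its own hydrogen. H7 is the hydrogen that N2 takes up, and C7 is the carbon that joins C6. At the saddle point the reacting atoms form a ring of six atoms: C7, C6, C3, C5, N2 and H7. N2-C5 drops to a single bond, C6-C3 drops to a single bond, and C3-C5 rises to a double bond. In the product C7 bears C6 where it bore H7, C6 links the amidine carbon to C3, and N2 is an amino group with two hydrogens on C5. B3LYP-D3(BJ)/def2-SVP, gas phase, for energies, geometries and harmonic frequencies alike; in this class two molecules meet at the saddle point, and both barriers count from the separated molecules. The zero-point energy is the vibrational energy left at absolute zero; the saddle point's share less the starting point's is added to the electronic barrier. This step's barrier goes from 31.3 kcal/mol in electronic energy to 29.6 kcal/mol with zero-point energy: by -1.7 kcal/mol. Among 48 steps of this class the correction runs from -2.0 kcal/mol to -0.3 kcal/mol in four cases of five, with -1.2 kcal/mol as its median; the step told here lies inside that range. The rule to carry over: electronic barrier less 1.2 kcal/mol gives the barrier with zero-point energy, within 0.9 kcal/mol for at least four in five counted steps. Here: 31.3 kcal/mol less 1.2 kcal/mol leaves 30.1 kcal/mol, against 29.6 kcal/mol computed: 0.5 kcal/mol apart, inside the margin. With the geometries unchanged, a better level, ωB97M-V/def2-TZVP, gives this step an electronic barrier of 39.7 kcal/mol.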